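The one substituent in `C1COC([C@H:3]2[CH:8]=[CH:7][O:4]2)O1>>C1COC(/[CH:3]=[CH:8]/[CH:7]=[O:4])O1` is a five-membered ring with two oxygens, attached through the carbon that lies between those oxygens. It sits on C3, a saturated carbon that also bears one hydrogen and O4. Next to C3 stands C8, joined by a double bond to C7, and each of these two carbons bears one hydrogen. O4 is bonded to C7 as well, and that closes the small ring.

Which bonds have to change on the way to `[O:4]=[CH:7]/[CH:8]=[CH:3]/C1OCCO1`? O4-C3 breaks. O4-C7 rises to a double bond, C8-C3 rises to a double bond, and C7-C8 drops to a single bond. The ring with two oxygens stays as drawn on both sides, now at the end of a chain of C3, C8 and C7 that finishes in the carbonyl oxygen O4.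

The step drawn here, read from left to right, is a four-electron ring opening of a 2H-oxete.

How far does O4-C3 stretch on the way to the saddle point? The path starts from an O4-C3 distance of 1.47 Å at the reactant end of the path and arrives at an O4-C3 distance of 1.99 Å at the transition state.

What is left of each bond at that point, and what is already there? The bond orders are of Wiberg's kind, in the IAO basis and the charges are IAO charges, at B3LYP-D3(BJ)/def2-SVP. The breaking bond has an O4-C3 bond order of 0.52 at the transition state. O4-C3 stands at 46% of its change in bond order. The two bonds on the way to double bonds come out with an O4-C7 bond order of 1.38 and a C8-C3 bond order of 1.26. The remaining bond has a C7-C8 bond order of 1.51.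

Where between reactant and product does this structure lie? This is a central transition state.

Does the path pause anywhere, with some bonds changing in a stage of their own? Along the path the bonds change in one stage.

Does the oxygen take up charge as its bond to the ring carbon stretches? The calculation has -0.38 e on O4 at the reactant end of the path and then -0.43 e on O4 at the transition state. For the carbon that the oxygen leaves, the same two points give 0.09 e on C3 at the reactant end of the path and 0.07 e on C3 at the transition state.

How high is the climb to this saddle point? Energies are given in enthalpy at ωB97M-V/def2-TZVP//B3LYP-D3(BJ)/def2-SVP in the gas phase, unless something else is named, and a barrier is counted from the reactant at its lowest located minimum. The opening of the small ring comes out with a barrier of 25.8 kcal/mol in enthalpy above the reactant at its lowest located minimum at ωB97M-V/def2-TZVP//B3LYP-D3(BJ)/def2-SVP in the gas phase.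

And where does the step end? Arrival at `O=C/C=C/C1OCCO1` brings a reaction energy of -25.1 kcal/mol in enthalpy between the separate, relaxed molecules of the two sides at ωB97M-V/def2-TZVP//B3LYP-D3(BJ)/def2-SVP in the gas phase.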